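What has to be read off before anything else? The reaction is `CC[C:1](=[O:5])/[C:3](c1ccco1)=[C:6](/C)[O:8][C:7](C)=O>>CC/[C:1]([O:5][C:7](C)=O)=[C:3](\c1ccco1)[C:6](C)=[O:8]`. On a first look, the forecaster reasoned that the two sides would be enol esters of one diketone skeleton and would differ only in which carbonyl carried the ethyl group and which the methyl group. It thought that the two sides would therefore lie close in energy.

What does the drawing itself fix? On the left, the acetyl carbon C7 is bonded to O8, and O8 is bonded to C6, which also carries a methyl group. C6 is double-bonded to C3, which bears the furan ring. C3 is joined to C1, which carries the ethyl group and is double-bonded to O5. On the right, the acetyl group is on O5. O5-C7 forms and O8-C7 breaks. C1-C3 rises to a double bond and C6-O8 rises to a double bond, while O5-C1 and C3-C6 drop to single bonds.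

What would the saddle point look like to someone holding only these drawings? The forecaster judged that an exchange so close to degenerate should pass through a nearly symmetric transition state. It reasoned that this transition state would stand centrally on the path. How long should the two bonds to C7 be there? The forecaster expected both to be stretched well beyond a normal ester bond yet far shorter than a van der Waals contact. It mistakenly took O5 to be somewhat less nucleophilic than O8 in the reactant, where the ketone oxygen O5 is in fact the more nucleophilic of the two, and reasoned that O5-C7 would stay a little longer than O8-C7. How high should the barrier be? The forecaster reasoned that the ring would be well sized and that no charge separation would be needed. It expected a cost all the same, since C7 would have to become pseudo-tetrahedral.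

Now to the calculation, and to what the step is.

As drawn, from left to right, this step is a 1,5-shift of an acyl group between the two oxygens of an enol ester of a 1,3-dicarbonyl compound.

Is there a true saddle point between the two sides? The structure found there has a single imaginary frequency of 365i cm-1. Which bonds carry that motion? O5-C7 makes up 52% of the stretching of the two forming and breaking bonds in the imaginary mode, and O8-C7 makes up 48% of the stretching of the two forming and breaking bonds in the imaginary mode.

How stretched is the bond that forms? The optimised structure has O5-C7 measuring 1.75 Å at the transition state. The forecast of 1.98 Å for O5-C7 is 0.23 Å longer than the calculated value. And the bond that breaks? The same structure has O8-C7 measuring 1.72 Å. The forecast of 1.90 Å for O8-C7 is 0.18 Å longer than the calculated value. Now the two lengths side by side. O5-C7 at the transition state, 1.75 Å, and O8-C7, 1.72 Å, are about the same. On what scale are they to be read? The ends of the path provide it, with O8-C7 measuring 1.38 Å at the reactant end of the path and O5-C7 measuring 1.39 Å at the product end of the path.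

Lengths alone leave open how far each bond has travelled, and that needs bond orders. Here the charges are IAO charges and the bond orders are of Wiberg's kind, in the IAO basis, at B3LYP-D3(BJ)/def2-SVP. The two bonds to C7 stand at O5-C7 with a bond order of 0.46 at the transition state and O8-C7 with a bond order of 0.49. Along the backbone, the calculation shows C1-C3 with a bond order of 1.31 and C3-C6 with a bond order of 1.31. At the two oxygens of the chain, the bonds to carbon stand at O5-C1 with a bond order of 1.42 and C6-O8 with a bond order of 1.41. What does that come to as progress? O5-C7 has covered 47% of the way to its product bond order, and O8-C7 has covered 52% of the way to its product bond order. On average the two forming and breaking bonds stand at 50% of their change in bond order. The blind forecast that the transition state would be central holds: the saddle point is central.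

What remains is the matter of energy. What follows is free energy (harmonic, 1 M) at B3LYP-D3(BJ)/def2-TZVP on geometries from B3LYP-D3(BJ)/def2-SVP in the gas phase wherever nothing else is named, with each barrier counted from the reactant at its lowest located minimum. How far apart do the two sides lie? Between them stands a reaction energy of 0.8 kcal/mol in free energy (harmonic, 1 M) between the separate, relaxed molecules of the two sides at B3LYP-D3(BJ)/def2-TZVP//B3LYP-D3(BJ)/def2-SVP in the gas phase. How far does a continuum medium move the barrier? Going from the gas phase to the SMD (solvation model based on density) continuum model of acetonitrile at B3LYP-D3(BJ)/def2-SVP, in electronic energy, moves the barrier, counted from the reactant at its lowest located minimum, by 0.1 kcal/mol, which counts as about the same. A further case: going from the gas phase to the SMD (solvation model based on density) continuum model of toluene at B3LYP-D3(BJ)/def2-SVP, in electronic energy, moves the barrier, counted from the reactant at its lowest located minimum, by 0.2 kcal/mol, which counts as about the same. The last thing to ask is how high the climb itself is. Keeping the structures of the saddle point and of the minima on both sides as B3LYP-D3(BJ)/def2-SVP gave them, the barrier in free energy (harmonic, 1 M) above the reactant at its lowest located minimum in the gas phase is 12.3 kcal/mol at B3LYP-D3(BJ)/def2-SVP, 11.9 kcal/mol at B3LYP-D3(BJ)/6-31G(d), 16.7 kcal/mol at M06-2X/def2-TZVP, 12.0 kcal/mol at PBE0-D3(BJ)/def2-TZVP and 12.3 kcal/mol at B3LYP-D3(BJ)/def2-TZVP. The blind forecast of 27.0 kcal/mol for the barrier in free energy (harmonic, 1 M) above the reactant at its lowest located minimum at B3LYP-D3(BJ)/def2-TZVP//B3LYP-D3(BJ)/def2-SVP in the gas phase lies 14.7 kcal/mol over the calculated value.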